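In `Cn1cc[n:7]c1`, N7 is the ring nitrogen with no group on it, and the methyl group sits on the other ring nitrogen. One ring carbon stands between the two nitrogens. In `C=CC[CH2:2][Br:3]`, C2 is a methylene end that carries Br3, and on its other side the chain runs through another methylene to a terminal carbon-carbon double bond. As drawn, the reaction is `Cn1cc[n:7]c1.C=CC[CH2:2][Br:3]>>C=CC[CH2:2][n+:7]1ccn(C)c1.[Br-:3]`. N7-C2 forms and C2-Br3 breaks, and the right side shows a positively charged ring and bromide as an anion. As drawn, from left to right, this step is a Menshutkin-type alkylation of an azine or azole at nitrogen by an alkyl halide.

From these structures the forecaster reasoned that N7 would attack C2 from the side away from Br3. The forecaster expected one saddle point, with the new bond forming as the old one breaks. The forecaster argued that two neutral partners creating charges should give a product-like, late transition state. The forecaster pictured a stretched carbon-bromine bond at that saddle point and expected a long nitrogen-carbon bond there too. The forecaster concluded that C2-Br3 would change before N7-C2. The forecaster thought that the methyl-bearing nitrogen would feed its lone pair into the ring and make N7 a good nucleophile. It judged that bromide would be a good leaving group. The forecaster argued that C2 would get no help from the double bond, which it judged too remote to stabilise positive charge. It reasoned that the polar medium would ease the separation of charge. The forecaster guessed a height for the barrier from these points.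

Now to the path. Energies are given in electronic energy at B3LYP-D3(BJ)/ma-def2-SVP (with p functions on hydrogen) in a conductor-like polarizable continuum model of acetonitrile and a barrier is counted from the complex of the two partners, unless something else is named; the geometries were optimised in that medium too. Bond orders are Wiberg bond orders in the IAO basis. On the shape of the path, the blind forecast that the path would run in one stage holds: the path runs in one stage.

The atoms to look at are N7, C2 and Br3. At 23% of the stretch of the path in which the bonds change, the electronic energy at B3LYP-D3(BJ)/ma-def2-SVP (with p functions on hydrogen) in a conductor-like polarizable continuum model of acetonitrile is 14.0 kcal/mol above the complex of the two partners, with N7-C2 at 2.43 Å (bond order 0.13), C2-Br3 at 2.29 Å (0.71).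

Where does the transition state lie? The transition state lies at 40% of the stretch of the path in which the bonds change. The blind forecast that the transition state would be late does not hold: at the transition state the two forming and breaking bonds stand, on average, at 38% of their change in bond order; under 40% counts as early and over 60% as late, so it is early; the per cent of the stretch measures something else, the place on the way.

How high is it? The calculation gives a 20.0 kcal/mol barrier at ωB97M-V/def2-TZVP//B3LYP-D3(BJ)/ma-def2-SVP (with p functions on hydrogen) in a conductor-like polarizable continuum model of acetonitrile, in electronic energy, above the complex of the two partners. Next to it stands a 16.2 kcal/mol barrier at B3LYP-D3(BJ)/ma-def2-SVP (with p functions on hydrogen) in a conductor-like polarizable continuum model of acetonitrile, in electronic energy, above the complex of the two partners. The blind forecast of 22.0 kcal/mol for the barrier in electronic energy above the complex of the two partners at B3LYP-D3(BJ)/ma-def2-SVP (with p functions on hydrogen) in a conductor-like polarizable continuum model of acetonitrile came out 5.8 kcal/mol too high.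

The sequence of the two bonds comes next. The blind forecast that C2-Br3 would change before N7-C2 along the path has the numbers leaning in its favour: the bond orders put C2-Br3 ahead, though the lead is not large enough on every measure for a firm call.

Then back to N7-C2 and C2-Br3. At 98% of the stretch of the path in which the bonds change, the electronic energy at B3LYP-D3(BJ)/ma-def2-SVP (with p functions on hydrogen) in a conductor-like polarizable continuum model of acetonitrile is 13.3 kcal/mol below the complex of the two partners, with N7-C2 at 1.61 Å (bond order 0.87), C2-Br3 at 3.05 Å (0.03). The point at 98% of that stretch is not the path's end: its energy stands 16.0 kcal/mol above the minimum at the product end of the path. The step has a reaction energy of -29.3 kcal/mol at B3LYP-D3(BJ)/ma-def2-SVP (with p functions on hydrogen) in a conductor-like polarizable continuum model of acetonitrile, in electronic energy, between the minima at the two ends of the path.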